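`C[c:4]1[n:5][n:7][cH:3][n:2][n:6]1.C1CC1[CH:11]=[CH2:10]`

Both reactions start from the same ring, `C[c:4]1[n:5][n:7][cH:3][n:2][n:6]1`, which holds four nitrogens and two carbons. C4 carries the methyl group and C3 carries a hydrogen, and none of that differs between the two reactions. Each partner brings a terminal alkene, and in both cases the same two bonds form: C4-C11 and C3-C10. They tie the alkene across the ring, and C11-C10 drops to a single bond. The drawn product has double bonds at N6-N2 and N5-N7.

What differs is the one group on C11: cyclopropyl in `[CH2:10]=[CH:11]C1CC1`, cyclobutyl in `[CH2:10]=[CH:11]C1CCC1`. The first is a three-membered ring, the second a four-membered ring. This group sits directly on an atom that takes up a new bond, and C10, the methylene end of the alkene, lies next to that atom.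

So a chemist has a few questions. Does swapping one ring for the other shift the barrier, and in which direction? Does the bond at C11 look any different at the saddle point? Does the bond at the methylene end respond? Where does each reaction finish?

For the energies, unless something else is named, an energy here is an electronic energy at ωB97M-V/def2-TZVP on geometries from B3LYP-D3(BJ)/def2-SVP in the gas phase, and a barrier is counted from the separated molecules. In the calculation, from the cyclopropyl member to the cyclobutyl member the barrier in electronic energy above the separated molecules at ωB97M-V/def2-TZVP//B3LYP-D3(BJ)/def2-SVP in the gas phase goes down by 1.1 kcal/mol, from 14.2 kcal/mol to 13.1 kcal/mol.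

Now to the saddle points. The transition state is early in both members. The changed group stands on C11. The bond to look at next is C4-C11. How long is it in each structure? The optimised geometries have a C4-C11 distance of 2.29 Å at the transition state of the cyclopropyl member and a C4-C11 distance of 2.26 Å at the transition state of the cyclobutyl member.

Then the other new bond, at the methylene end. How does C3-C10 stand beside C4-C11 within each structure? Here C3-C10 at the transition state of the cyclopropyl member, 2.04 Å, is shorter than C4-C11, 2.29 Å, and C3-C10 at the transition state of the cyclobutyl member, 2.07 Å, is shorter than C4-C11, 2.26 Å.

Distances are one measure of progress, and bond orders are another. Bond orders are Wiberg bond orders in the IAO basis, at B3LYP-D3(BJ)/def2-SVP. Setting the two reactions side by side, the two members are about the same in the C3-C10 distance, the share of its change in bond order that C4-C11 has made and the share of its change in bond order that C3-C10 has made, all at the transition state.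

That leaves the end of the step. Each reaction closes to a bicyclic product, `C[C@]12N=N[C@H](C[C@H]1C1CC1)N=N2` and `C[C@]12N=N[C@H](C[C@H]1C1CCC1)N=N2`. What does the calculation say about the overall energy change? For the whole step, the reaction energy in electronic energy between the separate, relaxed molecules of the two sides at ωB97M-V/def2-TZVP//B3LYP-D3(BJ)/def2-SVP in the gas phase for the cyclopropyl member, -25.9 kcal/mol, and that for the cyclobutyl member, -26.5 kcal/mol, are about the same.

A closing look at the barriers: the barrier in electronic energy above the separated molecules at B3LYP-D3(BJ)/def2-SVP in the gas phase for the cyclobutyl member, 8.6 kcal/mol, is lower than that for the cyclopropyl member, 10.0 kcal/mol.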